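I look at the two molecules as drawn. The nitrone is `C1CC1[N+:6](=[CH2:5])[O-:7]`. Its carbon C5 is a bare methylene end. Its nitrogen N6 carries a cyclopropyl group and a positive charge, and its oxygen O7 carries a negative charge. The alkene is `FC(F)(F)[CH:3]=[CH2:4]`. C3 bears the trifluoromethyl group and one hydrogen. C4 is a terminal methylene.

So the dipole offers two ends, C5 and O7, and the alkene offers two ends, C3 and C4. The product is a five-membered ring holding one nitrogen and one oxygen. I can pair the ends in two ways. In one pairing, C5-C3 forms and O7-C4 forms: `C1CC1[N+:6](=[CH2:5])[O-:7].FC(F)(F)[CH:3]=[CH2:4]>>FC(F)(F)[C@H:3]1[CH2:5][N:6](C2CC2)[O:7][CH2:4]1`. That puts the substituted carbon on carbon. In the other pairing, C5-C4 forms and O7-C3 forms: `C1CC1[N+:6](=[CH2:5])[O-:7].FC(F)(F)[CH:3]=[CH2:4]>>FC(F)(F)[C@@H:3]1[O:7][N:6](C2CC2)[CH2:5][CH2:4]1`. That puts the substituted carbon on oxygen. Either way, C5-N6 drops to a single bond and C3-C4 drops to a single bond.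

Each pairing comes in two forms, endo and exo, named by the trifluoromethyl group. Within a pairing the bonds are the same. That leaves me four paths: endo at carbon, endo at oxygen, exo at carbon, exo at oxygen.

What should the structures alone say? The forecaster reasoned that the trifluoromethyl group would pull electron density toward C3. It reasoned that this would leave C4 as the more exposed and more electron-poor carbon. The forecaster expected that C5 would attack C4 and that O7 would land on C3. A bond from C5 to C3 should suffer from poorer orbital matching. The forecaster argued that the endo approach would gain no stabilising overlap because the trifluoromethyl group had no pi system. The forecaster expected that exo would come in below endo in both pairings. The endo penalty should be larger in the carbon pairing. The forecaster expected that the barriers would rise from exo at oxygen through endo at oxygen and exo at carbon to endo at carbon.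

The setting, unless another is named: electronic energy, ωB97M-V/def2-TZVP//B3LYP-D3(BJ)/def2-SVP, the gas phase, with a barrier measured from the separated molecules. The blind forecast that the barriers would rise in the order the exo substituted carbon at oxygen path, the endo substituted carbon at oxygen path, the exo substituted carbon at carbon path and the endo substituted carbon at carbon path does not hold: in rising order of the barrier in electronic energy above the separated molecules at ωB97M-V/def2-TZVP//B3LYP-D3(BJ)/def2-SVP in the gas phase: the endo substituted carbon at carbon path, 9.6 kcal/mol, and the exo substituted carbon at carbon path, 10.0 kcal/mol, and the exo substituted carbon at oxygen path, 10.3 kcal/mol, about the same; the endo substituted carbon at oxygen path, 13.4 kcal/mol.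

Now I go to the saddle points, one at a time. I fix my measure before I count how far each bond has come: bond orders are Wiberg bond orders in the IAO basis, at B3LYP-D3(BJ)/def2-SVP.

I start with the endo form of the carbon pairing. I read lengths of 2.15 Å for C5-C3 and 2.04 Å for O7-C4 at the transition state of the endo substituted carbon at carbon path. C5-C3 has made 41% of its change in bond order, and O7-C4 has made 41% of its change in bond order. At the transition state of the endo substituted carbon at carbon path, C5-C3 and O7-C4 are about equally far along. The transition state of the endo substituted carbon at carbon path is central.

Now its exo form. I read lengths of 2.16 Å for C5-C3 and 2.06 Å for O7-C4 at the transition state of the exo substituted carbon at carbon path. C5-C3 has made 40% of its change in bond order, and O7-C4 has made 40% of its change in bond order. C5-C3 and O7-C4 are about equally far along at the transition state of the exo substituted carbon at carbon path. The transition state of the exo substituted carbon at carbon path is central.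

I move to the oxygen pairing, exo form. Here I find lengths of 2.08 Å for C5-C4 and 2.17 Å for O7-C3 at the transition state of the exo substituted carbon at oxygen path. C5-C4 has made 44% of its change in bond order, and O7-C3 has made 32% of its change in bond order. The transition state of the exo substituted carbon at oxygen path is early.

Its endo form is the last saddle point. Here I find lengths of 2.13 Å for C5-C4 and 2.15 Å for O7-C3 at the transition state of the endo substituted carbon at oxygen path. C5-C4 has made 43% of its change in bond order, and O7-C3 has made 33% of its change in bond order. The transition state of the endo substituted carbon at oxygen path is early.

Now I set the paths side by side, pair by pair. I begin with the two forms of the carbon pairing. The barrier in electronic energy above the separated molecules at ωB97M-V/def2-TZVP//B3LYP-D3(BJ)/def2-SVP in the gas phase of the exo substituted carbon at carbon path and that of the endo substituted carbon at carbon path lie 0.4 kcal/mol apart, which counts as about the same. The endo substituted carbon at carbon path and the exo substituted carbon at carbon path lie too close to name a winner.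

Next I cross between the pairings. The barrier in electronic energy above the separated molecules at ωB97M-V/def2-TZVP//B3LYP-D3(BJ)/def2-SVP in the gas phase of the endo substituted carbon at carbon path and that of the exo substituted carbon at oxygen path lie 0.7 kcal/mol apart, which counts as about the same.

I stay with the endo form and compare the two pairings. The barrier in electronic energy above the separated molecules at ωB97M-V/def2-TZVP//B3LYP-D3(BJ)/def2-SVP in the gas phase of the endo substituted carbon at oxygen path lies 3.8 kcal/mol above that of the endo substituted carbon at carbon path. Over all four paths I get a range of 3.8 kcal/mol between the lowest and the highest value of the barrier in electronic energy above the separated molecules at ωB97M-V/def2-TZVP//B3LYP-D3(BJ)/def2-SVP in the gas phase in the series.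

Now the products. In rising order of the reaction energy in electronic energy between the separate, relaxed molecules of the two sides at ωB97M-V/def2-TZVP//B3LYP-D3(BJ)/def2-SVP in the gas phase: the endo substituted carbon at carbon path, -36.9 kcal/mol, and the endo substituted carbon at oxygen path, -36.9 kcal/mol, and the exo substituted carbon at carbon path, -36.9 kcal/mol, and the exo substituted carbon at oxygen path, -36.9 kcal/mol, about the same.

I take one more look at the four barriers. There I find a barrier on the endo substituted carbon at carbon path of 4.0 kcal/mol in electronic energy above the separated molecules at B3LYP-D3(BJ)/def2-SVP in the gas phase. Next comes a barrier on the endo substituted carbon at oxygen path of 7.8 kcal/mol in electronic energy above the separated molecules at B3LYP-D3(BJ)/def2-SVP in the gas phase. Then I have a barrier on the exo substituted carbon at carbon path of 4.9 kcal/mol in electronic energy above the separated molecules at B3LYP-D3(BJ)/def2-SVP in the gas phase. I finish with a barrier on the exo substituted carbon at oxygen path of 4.6 kcal/mol in electronic energy above the separated molecules at B3LYP-D3(BJ)/def2-SVP in the gas phase.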